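`COC(OC)c1cccc(-[c:8]2[n:1][s:5][c:6](=O)[o:7]2)c1`

Student: I have this five-membered ring with an aryl group on it. What comes apart when it fragments, and how high is the barrier?

Tutor: Start with what stands on the ring. C8 carries a benzene ring, and that benzene ring bears a dimethyl acetal group at the meta position to C8. C8 has two neighbours in its own ring, N1 and O7. N1 is joined to S5, O7 is joined to C6, and a bond between S5 and C6 closes a ring of five atoms. C6 also carries a carbonyl oxygen outside the ring. Here is the reaction as drawn: `COC(OC)c1cccc(-[c:8]2[n:1][s:5][c:6](=O)[o:7]2)c1>>COC(OC)c1cccc([C:8]#[N+:1][S-:5])c1.O=[C:6]=[O:7]`.

Now read the two sides atom by atom. On the right, C6 and O7 stand in carbon dioxide, and the carbonyl oxygen stays on C6. C6 no longer has S5 as a neighbour, and O7 no longer has C8. So C8-O7 breaks and S5-C6 breaks, in the same step, and the ring opens. No bond forms between atoms that were apart in the ring. What remains on the aryl side is the chain C8, N1, S5, a nitrile sulfide. C8-N1 rises to a triple bond, and the drawn product has a formal positive charge on N1 and a formal negative charge on S5. C6-O7 rises to a double bond. The reactant as drawn has no formal charges, so one uncharged ring gives two molecules, and one of them holds a pair of opposite formal charges. None of the bonds in the dimethyl acetal group changes.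

Each number in a solvent rests on single points at the gas-phase geometries, in electronic energy at B3LYP-D3(BJ)/def2-SVP, and is set against the gas phase; the barrier is counted from the minimum at the reactant end of the path; up to 0.5 kcal/mol counts as about the same. The step leads from `COC(OC)c1cccc(-[c:8]2[n:1][s:5][c:6](=O)[o:7]2)c1` to `COC(OC)c1cccc([C:8]#[N+:1][S-:5])c1` and `O=[C:6]=[O:7]`. For this ring opening the calculation finds a barrier of 33.4 kcal/mol in the gas phase. In the conductor-like model acetonitrile lowers the barrier by 0.9 kcal/mol and toluene lowers it by 0.4 kcal/mol: the second counts as about the same as in the gas phase. The dimethyl acetal group stands outside the labelled atoms on both sides of the step. In SMD acetonitrile lowers the barrier by 1.2 kcal/mol and toluene lowers it by 0.8 kcal/mol. C8 keeps its bond to the benzene ring on both sides of the step. Which of the two continuum models is used, the conductor-like one or SMD, moves the barrier by no more than 0.5 kcal/mol for either solvent. S5 ends as the terminal atom of the chain C8, N1, S5. Charges are IAO charges. The labelled atoms are the ring atoms C8, N1, S5, C6 and O7 as drawn, and at them C8-O7 and S5-C6 break, C8-N1 rises to a triple bond and C6-O7 rises to a double bond. Signs aside, the labelled atoms bear 0.19 e less charge at the transition state than at the reactant end of the path. Of every 100 steps computed alike whose labelled atoms bear over 0.10 e less charge, signs aside, at the transition state, acetonitrile in the conductor-like model lowers the barrier in 31, leaves it about the same in 35 and raises it in 34: this step is one of the 31 with the lower barrier; in SMD acetonitrile lowers this step's barrier. This step's gas-phase barrier is better taken from ωB97M-V/def2-TZVP, which on the same geometries gives 41.0 kcal/mol.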